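The question is which bonds change in `C/[N+:4]([O-:1])=[CH:3]/C1CC1.FC(F)(F)[C:6]#[CH:5]>>C[N:4]1[O:1][C:6](C(F)(F)F)=[CH:5][C@H:3]1C1CC1` and how high the barrier of this step stands.

On the left, C3 is the carbon of the nitrone unit and carries a hydrogen and a cyclopropyl group. Its neighbour N4 carries a methyl group and the formal positive charge, and O1, bonded to N4, carries the formal negative charge. C3, N4 and O1 make a chain of three atoms, with a double bond between C3 and N4 as drawn. The other reactant, `[CH:5]#[C:6]C(F)(F)F`, is a terminal alkyne: C5 carries a hydrogen, C6 carries a trifluoromethyl group, and a triple bond joins the two.

The ends of the chain are C3 and O1, and the ends of the triple bond are C5 and C6, which allows two pairings. The product `C[N:4]1[O:1][C:6](C(F)(F)F)=[CH:5][C@H:3]1C1CC1` shows which one is drawn: C3 is bonded to C5, and O1 is bonded to C6. The oxygen thus sits on the carbon with the trifluoromethyl group, and the carbon with the cyclopropyl group sits on the carbon with the hydrogen.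

The new bonds C3-C5 and O1-C6 close one ring, with five members: N4, O1, C6, C5 and C3. The double bond of the product ring lies between C5 and C6. N4 keeps its methyl group, and neither N4 nor O1 bears a formal charge in the product. C3 now carries four different groups, namely a hydrogen, the cyclopropyl group, N4 and C5, and it is drawn as a stereocentre of one configuration.

At the saddle point the reacting atoms form a ring of five atoms, and the height of that point is the number asked for.

Each number in a solvent rests on single points at the gas-phase geometries, in electronic energy at B3LYP-D3(BJ)/def2-SVP, and is set against the gas phase; the barrier is counted from the complex of the two partners; up to 0.5 kcal/mol counts as about the same.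

The calculation gives the step a barrier of 11.1 kcal/mol in the gas phase.

In the conductor-like model acetonitrile raises the barrier by 1.5 kcal/mol and toluene raises it by 0.8 kcal/mol.

In SMD acetonitrile raises the barrier by 0.7 kcal/mol and toluene raises it by 0.3 kcal/mol: the second counts as about the same as in the gas phase.

The two continuum models part most for acetonitrile: SMD gives a barrier 0.8 kcal/mol lower than the conductor-like model.

By charge is meant the IAO charge.

The labelled atoms are O1, N4 and C3 of the nitrone unit and C5 and C6 of the alkyne; at them C3-C5 and O1-C6 form, C3-N4 drops to a single bond and C5-C6 drops to a double bond.

Signs aside, the labelled atoms bear 0.22 e less charge at the transition state than at the reactant end of the path.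

Take 100 steps computed alike whose labelled atoms bear over 0.10 e less charge, signs aside, at the transition state: acetonitrile in the conductor-like model lowers the barrier in 31 of them, leaves it about the same in 37 and raises it in 32; this step is among the 32 with the higher barrier; in SMD acetonitrile raises this step's barrier.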